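Let me put you where the forecaster stood. It had the structures, the bonds that change, the level, the medium and the questions asked. Every number of the calculation stayed hidden from it. Here is what it had in front of it, and what you have now: `C=CC[N+:7](=[CH2:6])[O-:2].CCC[CH:4]=[CH2:3]>>C=CC[N:7]1[CH2:6][C@H:4](CCC)[CH2:3][O:2]1`.

The step drawn here, read from left to right, is a 1,3-dipolar cycloaddition of a nitrone to an alkene.

Partner A is `C=CC[N+:7](=[CH2:6])[O-:2]`, which bears O2, C6 and N7, and partner B is `[CH2:3]=[CH:4]CCC`, which bears C3 and C4.

What can you read off the drawing? In partner A, N7 carries a formal positive charge and O2 a formal negative charge, and C6 stands in a double bond to N7. N7 also bears an allyl group. In partner B, C3 is the methylene end of the double bond, and C4 bears the propyl group. On the product side, C6-C4 forms and O2-C3 forms. C6-N7 drops to a single bond, and so does C4-C3. The new ring holds five atoms: N7, C6, C4, C3 and O2.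

How would you go on from the structures alone? The forecaster reasoned that neither partner was strongly activated electronically. From that it judged how high the barrier should be. The forecaster pictured both forming bonds as still long at the transition state, and it concluded that the transition state should be early.

And the two lengths, taken one at a time? The forecaster reasoned that C4 was the more substituted carbon and, probably mistakenly, that the oxygen end was the better partner for the terminal carbon C3 (with a simple terminal alkene, a nitrone's oxygen usually prefers the substituted carbon). It concluded that C6-C4 should stay somewhat longer than O2-C3.

Now let us turn to the calculation, and begin with the energy. Before the first figure, you need one convention: unless the sentence names something else, read every energy as electronic energy at ωB97M-V/def2-TZVP on geometries from B3LYP-D3(BJ)/def2-SVP in the gas phase and every barrier as measured from the separated molecules. How many stages does the path have? In the calculation, the path has a single stage. How high is the climb? The calculation gives an 8.5 kcal/mol barrier at B3LYP-D3(BJ)/def2-SVP in the gas phase, in electronic energy, above the separated molecules. Next comes a 13.5 kcal/mol barrier at ωB97M-V/def2-TZVP//B3LYP-D3(BJ)/def2-SVP in the gas phase, in electronic energy, above the separated molecules. The blind forecast of 14.0 kcal/mol for the barrier in electronic energy above the separated molecules at ωB97M-V/def2-TZVP//B3LYP-D3(BJ)/def2-SVP in the gas phase proved 0.5 kcal/mol too high, which counts as a hit. And the step as a whole? Its balance comes out as a -34.1 kcal/mol reaction energy at ωB97M-V/def2-TZVP//B3LYP-D3(BJ)/def2-SVP in the gas phase, in electronic energy, between the separate, relaxed molecules of the two sides.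

What does it cost to bring the partners into the shape of the transition state? The electronic distortion energy of partner A at B3LYP-D3(BJ)/def2-SVP in the gas phase, 15.1 kcal/mol, is larger than that of partner B, 8.3 kcal/mol. On the other side of the ledger stands an electronic interaction energy of -14.8 kcal/mol between the two distorted partners at the transition state at B3LYP-D3(BJ)/def2-SVP in the gas phase.

Now for the geometry of the saddle point, one bond at a time. The optimised structure has C6-C4 measuring 2.16 Å at the transition state. The forecast of 2.30 Å for C6-C4 proved 0.14 Å too long, which counts as a hit. Look next at the oxygen side, where the same structure shows O2-C3 measuring 2.14 Å. The forecast of 2.15 Å for O2-C3 proved 0.01 Å too long, which counts as a hit. For scale, keep in mind where the path ends, with C6-C4 measuring 1.55 Å at the product end of the path and O2-C3 measuring 1.44 Å.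

What motion carries the system over the saddle point? The structure has a single imaginary frequency of 394i cm-1. As for that motion, of the stretching of the two forming bonds in the imaginary mode, C6-C4 makes up 62%.

Next you need a yardstick for the electrons: the bond orders are of Wiberg's kind, in the IAO basis and the charges are IAO charges, at B3LYP-D3(BJ)/def2-SVP. Start with the oxygen terminus of partner A, where the calculation has -0.51 e on O2 at the reactant end of the path, then -0.43 e on O2 at the transition state. The carbon terminus shows -0.27 e on C6 at the reactant end of the path, then -0.19 e on C6 at the transition state. What about the partners as wholes? The saddle point carries a net charge of -0.01 e on partner A at the transition state and a net charge of 0.01 e on partner B at the transition state.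

How far have the bonds come? For the forming pair, you read a C6-C4 bond order of 0.40 at the transition state and an O2-C3 bond order of 0.35. Among the bonds already present in the partners, the same structure has a C6-N7 bond order of 1.36, a C4-C3 bond order of 1.53 and an N7-O2 bond order of 1.22. Put the forming pair on a scale from reactant to product. C6-C4 has covered 41% of the way to its product bond order, and O2-C3 has covered 36% of the way to its product bond order. Over the pair, the two forming bonds have made 39% of their change in bond order on average.

That leaves the place of the saddle point along the path: the blind forecast that the transition state would be early holds: the transition state is early.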